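The question is how high the barrier is for the ring cleavage `O=[C:3]1[CH2:5]/[C:7](=C/Cc2ccccc2)[O:4]1>>O=[C:3]=[CH2:5].C(Cc1ccccc1)=[C:7]=[O:4]`, and what becomes of it when the benzyl group gives way to a trifluoromethoxy group, as in `O=C1C/C(=C/OC(F)(F)F)O1`.

Each reactant is a four-membered lactone with an exocyclic double bond. C3 is the carbonyl carbon, C5 the ring methylene, O4 the ring oxygen, and C7 the ring carbon that carries the exocyclic double bond. The exocyclic carbon bound to C7 carries the varied group, the benzyl group in one member and the trifluoromethoxy group in the other. The group stands on a neighbour of a reacting atom, one bond beyond C7. In the step C5-C7 breaks and C3-O4 breaks. C3 and C5 leave as the parent ketene, and C7 and O4 leave with the group as the substituted ketene.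

The forecaster expected the benzyl group to be a mild spectator that leaves an ordinary ketene. The forecaster thought the trifluoromethoxy group would help the transition state through its inductive pull. It reasoned that the oxygen lone pair on the ketene terminus would make that product ketene less stable. The forecaster pictured a transition state already close to the two ketenes. It judged that the product penalty would outweigh the inductive help. The forecaster expected the benzyl member to have the lower barrier, and it guessed the size of the gap.

Energies are given in electronic energy at ωB97M-V/def2-TZVP//B3LYP-D3(BJ)/def2-SVP in the gas phase, unless something else is named, and a barrier is counted from the reactant at its lowest located minimum. The blind forecast that the benzyl member would have the lower barrier does not hold: the barrier in electronic energy above the reactant at its lowest located minimum at ωB97M-V/def2-TZVP//B3LYP-D3(BJ)/def2-SVP in the gas phase for the trifluoromethoxy member, 46.8 kcal/mol, is lower than that for the benzyl member, 49.8 kcal/mol. On the size of the gap, the blind forecast of 3.0 kcal/mol for the gap by which the benzyl member would lie below the other, both barriers taken in electronic energy above the reactant at its lowest located minimum at ωB97M-V/def2-TZVP//B3LYP-D3(BJ)/def2-SVP in the gas phase, came out 6.0 kcal/mol too large. In the calculation, the barrier in electronic energy above the reactant at its lowest located minimum at ωB97M-V/def2-TZVP//B3LYP-D3(BJ)/def2-SVP in the gas phase of the benzyl member lies 3.0 kcal/mol above that of the trifluoromethoxy member.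

Now the two transition states, where the charges are IAO charges and the bond orders are of Wiberg's kind, in the IAO basis, at B3LYP-D3(BJ)/def2-SVP. The varied group stands beside C7, and the bond to ask about is C5-C7, one of the two breaking bonds. At the transition state of the benzyl member, C5-C7 is less advanced than C3-O4. Turning to the other group, at the transition state of the trifluoromethoxy member, C3-O4 is further along than C5-C7. The transition state is central in both members. Across the reacting atoms and bonds, the two members are about the same in the mean share of their change in bond order that the two breaking bonds have made, the charge on C5, the charge on C3, the charge on C7 and the synchronicity, all at the transition state.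

That leaves O4, the ring oxygen: the charge on O4 at the transition state of the benzyl member, -0.56 e, is more negative than that at the transition state of the trifluoromethoxy member, -0.52 e. The step ends at the two separated ketenes, and the reaction energy in electronic energy between the separate, relaxed molecules of the two sides at ωB97M-V/def2-TZVP//B3LYP-D3(BJ)/def2-SVP in the gas phase for the benzyl member, 29.3 kcal/mol, is lower than that for the trifluoromethoxy member, 34.5 kcal/mol. One last look at the barriers: the barrier in electronic energy above the reactant at its lowest located minimum at B3LYP-D3(BJ)/def2-SVP in the gas phase for the benzyl member, 48.3 kcal/mol, is higher than that for the trifluoromethoxy member, 46.5 kcal/mol.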